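Take the step as drawn, `C[S:4][O:5][CH2:1][C:2]#[C:7]c1ccco1>>C[S@@:4](=[O:5])[C:7](c1ccco1)=[C:2]=[CH2:1]`: C7-S4 has to form and C1-O5 has to break. What else must change for that to happen? Read the two ends against each other. On the left, S4 carries a methyl group and O5, O5 is tied to the methylene carbon C1, C1 is joined to C2, and C2 is triple-bonded to C7, which bears the furan ring. On the right, S4 carries the methyl group, O5 and C7, while C1, C2 and C7 make up an allene chain. The sulfur has changed ends of the three-carbon chain and has kept its oxygen. C2-C1 rises to a double bond, and so does O5-S4. C7-C2 is drawn triple on the left and double on the right.

The step drawn here, read from left to right, is a [2,3]-sigmatropic rearrangement of a propargylic sulfenate to an allenyl sulfoxide.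

A drawing gives no height, though. What has to be known is an energy for the saddle point, where the reacting atoms form a ring of five atoms. That saddle point and the minima on both sides were optimised at B3LYP-D3(BJ)/def2-SVP in the gas phase, and every other level here is a single point on those same structures. How much does the barrier depend on the level chosen? Does every single point shift it the same way? And what becomes of the reaction energy? The level is B3LYP-D3(BJ)/def2-SVP in the gas phase and the energies are given in electronic energy, unless something else is named; a barrier is counted from the minimum at the reactant end of the path.

A sceptic asks for the differences ahead of the heights, and the opening comparison moves to a different method and a different basis set at once. In electronic energy in the gas phase, the change from B3LYP-D3(BJ)/def2-SVP to M06-2X/6-31G(d)//B3LYP-D3(BJ)/def2-SVP raises the barrier, counted from the minimum at the reactant end of the path, by 5.4 kcal/mol. What does a second basis set with that same method do? In electronic energy in the gas phase, the change from B3LYP-D3(BJ)/def2-SVP to M06-2X/def2-TZVP//B3LYP-D3(BJ)/def2-SVP raises the barrier, counted from the minimum at the reactant end of the path, by 2.3 kcal/mol. A different method with a third basis set is left to ask about. In electronic energy in the gas phase, the change from B3LYP-D3(BJ)/def2-SVP to ωB97X-D/6-311+G(d,p)//B3LYP-D3(BJ)/def2-SVP raises the barrier, counted from the minimum at the reactant end of the path, by 3.5 kcal/mol.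

Shifts are differences, and the heights themselves are still to be asked for. Keeping the structures of the saddle point and of the minima on both sides as B3LYP-D3(BJ)/def2-SVP gave them, the barrier in electronic energy above the minimum at the reactant end of the path in the gas phase is 21.2 kcal/mol at B3LYP-D3(BJ)/def2-SVP, 26.6 kcal/mol at M06-2X/6-31G(d), 23.5 kcal/mol at M06-2X/def2-TZVP and 24.7 kcal/mol at ωB97X-D/6-311+G(d,p).

There remain the two ends of the path: what separates `CSOCC#Cc1ccco1` from `C=C=C(c1ccco1)[S@@](C)=O`? The calculation gives a 7.5 kcal/mol reaction energy in electronic energy between the minima at the two ends of the path at B3LYP-D3(BJ)/def2-SVP in the gas phase. The next single point brings a 10.0 kcal/mol reaction energy in electronic energy between the minima at the two ends of the path at M06-2X/6-31G(d)//B3LYP-D3(BJ)/def2-SVP in the gas phase. Changing the basis set with that method brings a 1.0 kcal/mol reaction energy in electronic energy between the minima at the two ends of the path at M06-2X/def2-TZVP//B3LYP-D3(BJ)/def2-SVP in the gas phase. The remaining single point has a 5.5 kcal/mol reaction energy in electronic energy between the minima at the two ends of the path at ωB97X-D/6-311+G(d,p)//B3LYP-D3(BJ)/def2-SVP in the gas phase. By experiment this kind of rearrangement runs downhill, even where a calculation makes it uphill: in solution, propargylic sulfenates as a rule turn wholly into the allenyl sulfoxides.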